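In `C[Si](C)(C)O[C:6]1=[C:5](F)[C:9](=[O:4])[C:8](=[O:3])[O:2]1>>C[Si](C)(C)O[C:6]([C:5](F)=[C:9]=[O:4])=[O:2].[C-:8]#[O+:3]`, the bonds that have to be broken are O2-C8 and C8-C9, and no bond between unlinked atoms has to be made. As drawn, from left to right, this step is a loss of carbon monoxide from a furan-2,3-dione to an alpha-oxoketene. The reactant `C[Si](C)(C)O[C:6]1=[C:5](F)[C:9](=[O:4])[C:8](=[O:3])[O:2]1` is a five-membered ring of O2, C6, C5, C9 and C8, with the ring's carbon-carbon double bond between C5 and C6. C6 carries O2 and a trimethylsilyloxy group, C5 carries fluorine, C9 is a carbonyl carbon with O4, and C8 is a carbonyl carbon with O3 and is bonded to O2. Both breaking bonds end at C8, which leaves with O3 as carbon monoxide, `[C-:8]#[O+:3]`, drawn with a C8-O3 triple bond, a formal negative charge on C8 and a formal positive charge on O3. The other product, `C[Si](C)(C)O[C:6](=[O:2])[C:5](F)=[C:9]=[O:4]`, is an open chain. In it, O2-C6 rises to a double bond, making C6 the carbonyl carbon of a silyl ester. C5-C6 drops to a single bond. C9-C5 rises to a double bond, and C9, double-bonded to both C5 and O4, is the central carbon of the ketene unit. Every barrier here is an electronic energy at B3LYP-D3(BJ)/def2-SVP; each barrier stands above the reactant at its lowest located minimum; nothing was optimised in a solvent model: the gas-phase geometries are kept, and the energy in such a model is computed on them as they are. This step has a barrier of 23.7 kcal/mol in the gas phase and one of 25.8 kcal/mol in a conductor-like polarizable continuum model of toluene; that makes a shift of +2.1 kcal/mol. Across the 368 steps counted in this class, a median shift of +1.7 kcal/mol is found, and a span of +0.9 kcal/mol to +2.0 kcal/mol for eight of ten; this step belongs to those counted and lies above that span. For a further step that belongs to this class, the barrier in the conductor-like model of toluene is estimated as the one in the gas phase plus 1.7 kcal/mol, in most cases within 0.8 kcal/mol, the farthest that the span runs from its median; the margin takes up the spread of the shift: how near a continuum model comes to a real solvent is another matter. With this step's own numbers the rule reads 23.7 kcal/mol plus 1.7 kcal/mol, or 25.4 kcal/mol; the barrier computed in the conductor-like model of toluene is 25.8 kcal/mol; the gap, 0.4 kcal/mol, lies inside the margin; with nothing added the gap would be 2.1 kcal/mol; a step past the span's end nearer the median may still be inside the margin, which goes by the longer side.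

How often such an estimate holds was counted on some computed cases of the class; for further cases it may hold less often.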